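`N#CC[C:1](CC#N)=[S+:4][O-:6].FC(F)(F)OC[C:3]#[CH:8]`

The ring of five atoms in which the bonds change takes in C1, S4 and O6 of one molecule and C3 and C8 of the other: `N#CC[C:1](CC#N)=[S+:4][O-:6].FC(F)(F)OC[C:3]#[CH:8]>>N#CC[C:1]1(CC#N)[S:4][O:6][C:3](COC(F)(F)F)=[CH:8]1`. The first molecule holds a three-atom array: C1 is doubly bonded to S4, which carries a positive formal charge, and S4 is singly bonded to O6, which carries a negative one. Two cyanomethyl groups sit on C1, each joined through its methylene carbon, and S4 and O6 bear no further substituent. The second molecule is an alkyne with its triple bond between C3 and C8. C8 stands at the end of the chain and bears one hydrogen; C3 bears a methylene group, which is joined through an ether oxygen to a trifluoromethyl group. The new bond C1-C8 forms between the carbon of the array and the hydrogen-bearing alkyne carbon, and the new bond O6-C3 forms between the oxygen end of the array and the substituted alkyne carbon. C1-S4 drops to a single bond, and C8-C3 drops to a double bond. What is new in the product is an uncharged ring of five atoms, with C1 now a carbon of four single bonds and C3 an alkene carbon bearing O6.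

Of this reaction's class 35 reactions are computed by us and summarised on a card (the numbers of one class's reactions, counted together); each is, as drawn, a 1,3-dipolar cycloaddition of a sulfine (a thiocarbonyl oxide) to an alkyne; without exception they pair a thiocarbonyl S-oxide with a terminal alkyne; the card takes, of each reaction, the path that bonds the substituted carbon of the alkyne to the oxygen end of the dipole. A barrier counts from the separated molecules; all energies are electronic, at ωB97M-V/def2-TZVP//B3LYP-D3(BJ)/def2-SVP in the gas phase. Half of the card's barriers lie under 20.0 kcal/mol, half over it; the middle eight tenths reach from 18.5 kcal/mol to 23.1 kcal/mol. As an estimate for a member left out, the median of the others has a mean absolute error of 1.4 kcal/mol; for 66% of the members it lies within two kcal/mol. Estimated from the other members alone, this reaction's barrier is 20.0 kcal/mol. 18.2 kcal/mol is the barrier from this reaction's own calculation. That lies under the lower end of the span of the card's middle eight tenths. By 1.8 kcal/mol the estimate is too high: a miss larger than the card's mean error, 1.4 kcal/mol. At the saddle point, eight of ten of the card's reactions show C1-C8 at 2.11 Å to 2.25 Å; estimate 2.15 Å, calculation 2.17 Å; eight of ten of the card's reactions show O6-C3 at 2.08 Å to 2.35 Å; estimate 2.26 Å, calculation 2.25 Å.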